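`CC[C:9]#[N+:8][N-:1]C.COC[C:2](C)=[CH2:4]>>CC[C:9]1=[N:8][N:1](C)[CH2:4][C@:2]1(C)COC`

`CC[C:9]#[N+:8][N-:1]C.CC(=O)[C:2](C)=[CH2:4]>>CC[C:9]1=[N:8][N:1](C)[CH2:4][C@@:2]1(C)C(C)=O`

The two reactions shown share their class: either one, taken from left to right as drawn, is a 1,3-dipolar cycloaddition of a nitrile imine to an alkene.

The one change between the two structures is the group on C2: a methoxymethyl group in the methoxymethyl member, an acetyl group in the acetyl member. The left-hand side of each reaction holds two molecules. One is the same nitrile imine in both members, a chain of C9, N8 and N1 with an ethyl group on C9 and a methyl group on N1, drawn with a triple bond C9-N8, a positive charge on N8 and a negative charge on N1. The other is the alkene, with a double bond C2-C4, a methyl group and the changed group on C2, and two hydrogens on C4. The right-hand side of each holds one molecule, a five-membered ring of C9, N8, N1, C4 and C2, with no formal charges. It has two bonds that the left-hand side lacks, C9-C2 and N1-C4. C2-C4 drops to a single bond, and C9-N8 is a double bond on the right-hand side. The changed group sits directly on C2 on both sides: an atom of the double bond on the left, and on the right a ring atom that carries the new bond to C9 and stands next to C4.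

Neither the kind of energy nor the level changes: each number is an electronic reaction energy at B3LYP-D3(BJ)/def2-SVP; both reaction energies are defined alike: the difference between the separate, relaxed molecules of the two sides, with the left-hand side subtracted; in the solvent model no structure is relaxed again: reactants and products stand as optimised in the gas phase; which member has the lower, that is the more negative, reaction energy is said only for differences above 1.0 kcal/mol. In the gas phase, -65.4 kcal/mol is computed as the reaction energy of the methoxymethyl member, -63.2 kcal/mol as that of the acetyl member; the methoxymethyl member's reaction energy is the lower of the two, by 2.2 kcal/mol. Taken in a conductor-like polarizable continuum model of toluene, the reaction energy is -64.7 kcal/mol in the methoxymethyl member's case and -62.0 kcal/mol in the acetyl member's; the methoxymethyl member's reaction energy is the lower of the two, by 2.7 kcal/mol. On paper, the acetyl member's reaction forwards and the methoxymethyl member's backwards add up to an exchange, whose energy is the acetyl member's reaction energy less the methoxymethyl member's. Between the gas phase and the conductor-like model of toluene the shifts in reaction energy are +0.7 kcal/mol for the methoxymethyl member, +1.2 kcal/mol for the acetyl member; the difference reads +2.2 kcal/mol in the gas phase and +2.7 kcal/mol in the conductor-like model of toluene and so changes by 0.5 kcal/mol. In this class, where 178 pairs of 213 reactions are counted, one reaction energy shifts by 0.7 kcal/mol and a pair's difference by 0.4 kcal/mol (median sizes); in eight pairs out of ten the difference changes by 0.6 kcal/mol at most; a lower member can be named in the gas phase in 123 pairs: in the conductor-like model of toluene the same member is lower in 114, the other in none, and the call is too close in 9; this pair was itself counted for the class. Given a further pair from this class, the difference in the gas phase serves as the estimate in the conductor-like model of toluene, to within 0.6 kcal/mol eight times out of ten; the ranking is kept in 114 of 123 ranked pairs; one reaction energy alone shifts by 0.7 kcal/mol in the median, more than the 0.4 kcal/mol of a difference but short of double; what is measured is the change of medium, not the error of the continuum model. For this pair the rule is off by 0.5 kcal/mol, a miss within the 0.6 kcal/mol that covers eight pairs in ten; the ranking is the same both times: the methoxymethyl member lies lower in the gas phase and in the conductor-like model of toluene.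

How often such an estimate holds was counted on some computed cases of the class; for further cases it may hold less often.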